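`N#CC[N:8]=[N+:4]=[N-:6].COC(C[C:2]#[CH:1])OC`

Two bonds have to be made here, N8-C1 and N6-C2, and the reaction as drawn is `N#CC[N:8]=[N+:4]=[N-:6].COC(C[C:2]#[CH:1])OC>>COC(C[c:2]1[n:6][n:4][n:8](CC#N)[cH:1]1)OC`. Nothing has to break outright: N4-N6 and C1-C2 stay joined and end up as bonds of the ring. Start with the azide `N#CC[N:8]=[N+:4]=[N-:6]`. N8 carries a methylene group with the cyano group on it, N4 is the middle nitrogen with the formal plus charge, and N6 is the end nitrogen with the formal minus charge. In the alkyne `[CH:1]#[C:2]CC(OC)OC`, C1 is the end carbon with its hydrogen, and C2 carries a methylene group that leads to the carbon with two methoxy groups. So N8 ends up bonded to C1, and N6 to C2. The cyano group and the two methoxy groups are drawn the same on both sides. The product `COC(Cc1cn(CC#N)nn1)OC` holds a five-membered ring of three nitrogens and two carbons, with one side chain on a nitrogen and the other on a ring carbon.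

As drawn, from left to right, this step is a 1,3-dipolar cycloaddition of an azide to an alkyne.

Two things are open for anyone planning this step: where the transition state lies and how high the barrier is. Heights along the way need a common footing: the level is B3LYP-D3(BJ)/def2-SVP in the gas phase, the energies are given in electronic energy and a barrier is counted from the complex of the two partners, unless something else is named. The bonds need one too: by bond order is meant the Wiberg bond order in the IAO basis, by charge the IAO charge.

The atoms to watch are N8 with C1 and N6 with C2. 26% into the stretch of the path in which the bonds change, the electronic energy at B3LYP-D3(BJ)/def2-SVP in the gas phase stands at 20.4 kcal/mol above the complex of the two partners; N8-C1 is 2.26 Å long (bond order 0.22), N6-C2 is 2.23 Å long (0.24).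

Where does the transition state lie? The transition state is reached at 29% of the stretch of the path in which the bonds change. How far have the two forming bonds come there in bond order? The two forming bonds have made 21% of their change in bond order at the transition state, on average: by that measure (under 40% early, over 60% late) it is early; where it lies on the way, in per cent of the stretch, is another measure.

And how high is the barrier? The calculation gives a barrier that comes to 20.5 kcal/mol in electronic energy above the complex of the two partners at B3LYP-D3(BJ)/def2-SVP in the gas phase. Beside it stands a barrier that comes to 24.1 kcal/mol in electronic energy above the complex of the two partners at ωB97M-V/def2-TZVP//B3LYP-D3(BJ)/def2-SVP in the gas phase. The path has a single stage.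

Now back to N8 with C1 and N6 with C2, with the ring drawn in the product in mind. 99% into the stretch of the path in which the bonds change, the electronic energy at B3LYP-D3(BJ)/def2-SVP in the gas phase stands at 48.4 kcal/mol below the complex of the two partners; N8-C1 is 1.43 Å long (bond order 1.18), N6-C2 is 1.40 Å long (1.25). The point at 99% of that stretch is not the path's end: its energy stands 20.3 kcal/mol above the minimum at the product end of the path. For the whole step there is a reaction energy that comes to -68.7 kcal/mol in electronic energy between the minima at the two ends of the path at B3LYP-D3(BJ)/def2-SVP in the gas phase.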